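The starting molecule is `Cc1ccc(O)[nH]1`, written with labels as `C[c:5]1[nH][c:6](O)[cH:1][cH:2]1`. It is a ring of five atoms as drawn: one nitrogen and four carbons. C5 carries a methyl group and C6 carries a hydroxyl group, and both are bonded to the nitrogen. C1 and C2 make up the other side of the ring, C1 next to C6 and C2 next to C5.

What does the product look like? It is `C[C@]12C=C[C@@]1(O)N2`, with labels `C[C@@:5]12N[C@:6]1(O)[CH:1]=[CH:2]2`. The atoms are where they were, but C6 and C5 are now bonded directly to one another across the old ring. That one link cuts the ring into two fused rings as drawn, a small one of C5, the nitrogen and C6, and one of four carbons, C5, C6, C1 and C2.

Which bonds have to change? C6-C5 forms. In the product drawing the only double bond left lies between C1 and C2, while C6 and C5 have become carbons with four single bonds. The nitrogen keeps both its ring bonds and its hydrogen, and the two substituents stay where they are.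

Before anything is worked out for this molecule itself, what do related reactions offer as a guide?

The class is defined by the bonds that form and change their bond order (C6-C5 forms, and C6-C1 and C1-C2 and C5-C2 change their bond order), by one reactant molecule and by the RGD1 data set, computed anew at B3LYP-D3(BJ)/def2-SVP; nothing else is shared by rule. The numbers of the class are counted over the 37 reactions of this class from the RGD1 data set that we have computed anew, each with a path of our own that joins its two ends.

How close do the two carbons come at the saddle point? Among those reactions the spread runs from a 10th-percentile C6-C5 length of 1.85 Å at the transition states of the class to a 90th-percentile C6-C5 length of 1.94 Å. Carried over to the present molecule, the class card's estimate of 1.89 Å for C6-C5 at the transition state, made without this reaction, came out 0.04 Å too long. The optimised saddle point of this reaction has a C6-C5 distance of 1.85 Å at the transition state, and the saddle point is central.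

How high is the climb? A convention comes ahead of the energies: what follows is electronic energy at ωB97M-V/def2-TZVP on geometries from B3LYP-D3(BJ)/def2-SVP in the gas phase wherever nothing else is named, with each barrier counted from the minimum at the reactant end of the path.

The anchor is a median barrier of the class of 84.2 kcal/mol in electronic energy above the minimum at the reactant end of the path. Around it lie a 10th-percentile barrier of the class of 80.1 kcal/mol and a 90th-percentile barrier of the class of 96.4 kcal/mol. The other end of the path is described by a median reaction energy of the class of 66.3 kcal/mol in electronic energy.

What does the card say for this molecule, and how did that turn out? As for the barrier, the class card's estimate of 83.5 kcal/mol for the barrier in electronic energy above the minimum at the reactant end of the path at ωB97M-V/def2-TZVP//B3LYP-D3(BJ)/def2-SVP in the gas phase, made without this reaction, came out 12.3 kcal/mol too low. How good is such an estimate across the counted reactions? The count yields a mean absolute error of 6.6 kcal/mol for the card's own estimate of the barrier in electronic energy (the median of the other members), each member left out in turn.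

What remains is the molecule's own result. For the closure of C6-C5 in this substituted ring the calculation finds a barrier of 95.8 kcal/mol in electronic energy above the minimum at the reactant end of the path at ωB97M-V/def2-TZVP//B3LYP-D3(BJ)/def2-SVP in the gas phase. The bicyclic product ends the path with a reaction energy of 73.1 kcal/mol in electronic energy between the minima at the two ends of the path at ωB97M-V/def2-TZVP//B3LYP-D3(BJ)/def2-SVP in the gas phase.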